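Look first at what is drawn. The diene `CO[C:5]1=[CH:3][CH:4]=[CH:8]C1` carries a methoxy group on C5, one end of the diene, and C8 is the other end. Its partner is an aldehyde, `CC=O` in one reaction and `O=CC(F)(F)F` in the other. Which bonds change? You can follow the labels in `CO[C:5]1=[CH:3][CH:4]=[CH:8]C1.C[CH:7]=[O:6]>>CO[C@@:5]12C[C@@H:8]([CH:4]=[CH:3]1)[C@@H:7](C)[O:6]2`. Two bonds form, C8-C7 and C5-O6. C7-O6 drops to a single bond, C8-C4 and C3-C5 drop to single bonds, and C4-C3 rises to a double bond.

What has been changed? One group, the one on C7: methyl in the methyl member, trifluoromethyl in the trifluoromethyl member. That group sits directly on an atom that gains a bond.

What should that do? The forecaster reasoned that the trifluoromethyl group would pull electron density off C7 and lower the empty orbital of the carbonyl. It reasoned that this would make the aldehyde a better acceptor toward the methoxy diene. The forecaster thought that the methyl group would do the opposite and give a poorer match. The forecaster expected the trifluoromethyl member to have the lower barrier and guessed a figure for the gap between the two.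

The level is ωB97M-V/def2-TZVP//B3LYP-D3(BJ)/def2-SVP in the gas phase and the energies are given in electronic energy, unless something else is named; a barrier is counted from the separated molecules. The blind forecast that the trifluoromethyl member would have the lower barrier holds: the barrier in electronic energy above the separated molecules at ωB97M-V/def2-TZVP//B3LYP-D3(BJ)/def2-SVP in the gas phase for the methyl member, 15.3 kcal/mol, is higher than that for the trifluoromethyl member, 3.1 kcal/mol. On the size of the gap, the blind forecast of 8.0 kcal/mol for the gap by which the trifluoromethyl member would lie below the other, both barriers taken in electronic energy above the separated molecules at ωB97M-V/def2-TZVP//B3LYP-D3(BJ)/def2-SVP in the gas phase, came out 4.2 kcal/mol too small. Across the pair, the barrier in electronic energy above the separated molecules at ωB97M-V/def2-TZVP//B3LYP-D3(BJ)/def2-SVP in the gas phase of the trifluoromethyl member lies 12.2 kcal/mol below that of the methyl member.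

Now go to the transition states and ask what each has done with its bonds. Bond orders are Wiberg bond orders in the IAO basis and charges are IAO charges, at B3LYP-D3(BJ)/def2-SVP. Start with C8-C7, the new bond at the carbon that bears the group. C8-C7 stands at 56% of its change in bond order at the transition state of the methyl member, and C8-C7 stands at 51% of its change in bond order at the transition state of the trifluoromethyl member. Then go one atom along to O6, which is bonded to C7 and closes the new bond to C5. How far has C5-O6 come? The share of its change in bond order that C5-O6 has made at the transition state of the methyl member, 28%, is larger than that at the transition state of the trifluoromethyl member, 19%. How does each member divide the work between its two new bonds? At the transition state of the methyl member, C8-C7 is further along than C5-O6, and at the transition state of the trifluoromethyl member, C5-O6 is less advanced than C8-C7. And where does each transition state stand on the path? The transition state of the methyl member is central, and the transition state of the trifluoromethyl member is early.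

What about C7 itself, the atom that bears the group? The charge on C7 at the transition state of the methyl member, 0.17 e, is more positive than that at the transition state of the trifluoromethyl member, 0.12 e. Now the remaining atoms of the two new bonds: the two members are about the same in the charge on C8, the charge on C5 and the charge on O6, all at the transition state.

Where does each reaction end? The reaction energy in electronic energy between the separate, relaxed molecules of the two sides at ωB97M-V/def2-TZVP//B3LYP-D3(BJ)/def2-SVP in the gas phase for the trifluoromethyl member, -22.3 kcal/mol, is lower than that for the methyl member, -13.4 kcal/mol. One last look at the barriers: the barrier in electronic energy above the separated molecules at B3LYP-D3(BJ)/def2-SVP in the gas phase for the trifluoromethyl member, -0.9 kcal/mol, is lower than that for the methyl member, 12.1 kcal/mol.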